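`C/[N+:2]([CH2-:1])=[CH:4]/[C:6](C)=O.c1coc([C:8]#[CH:5])n1`

C4 of the ylide is the atom that differs: it carries an acetyl group in `[CH2-:1]/[N+:2](C)=[CH:4]\[C:6](C)=O` and an isopropyl group in `[CH2-:1]/[N+:2](C)=[CH:4]\C(C)C`. Next to it stands N2 with its methyl group, and beyond N2 lies C1, a bare methylene end. The partner in both members is the alkyne `[CH:5]#[C:8]c1ncco1`, with a hydrogen on C5 and an oxazole ring on C8. For the acetyl member the step is drawn as `C/[N+:2]([CH2-:1])=[CH:4]/[C:6](C)=O.c1coc([C:8]#[CH:5])n1>>C[N:2]1[CH2:1][CH:5]=[C:8](c2ncco2)[C@H:4]1[C:6](C)=O`. C4-C8 and C1-C5 are the two new bonds, and they close a ring of five atoms that holds N2. The changed group sits on an atom that gains a bond.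

What should such a change do to the barrier? The forecaster reasoned that the filled orbital of the ylide would reach into the empty orbital of the alkyne. It reasoned that the ylide holding its electrons higher would be the faster one. The acetyl group was expected to stabilize the free ylide and to pull its frontier orbital down. With only an alkyl group on C4, the isopropyl ylide should keep its electron pair high. The forecaster judged that the branched group at a forming bond would take back a part of that advantage. The forecaster concluded that the isopropyl member would have the lower barrier, and it guessed a figure for the gap.

Here the level is ωB97M-V/def2-TZVP//B3LYP-D3(BJ)/def2-SVP in the gas phase, energies are told in electronic energy and a barrier is measured from the separated molecules, save where something else is named. The blind forecast that the isopropyl member would have the lower barrier holds: the barrier in electronic energy above the separated molecules at ωB97M-V/def2-TZVP//B3LYP-D3(BJ)/def2-SVP in the gas phase for the acetyl member, 3.1 kcal/mol, is higher than that for the isopropyl member, -3.4 kcal/mol. As for the size of the gap, the blind forecast of 3.0 kcal/mol for the gap by which the isopropyl member would lie below the other, both barriers taken in electronic energy above the separated molecules at ωB97M-V/def2-TZVP//B3LYP-D3(BJ)/def2-SVP in the gas phase, came out 3.5 kcal/mol too small.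

What does the exchange on C4 do to the barrier? In the calculation, the barrier in electronic energy above the separated molecules at ωB97M-V/def2-TZVP//B3LYP-D3(BJ)/def2-SVP in the gas phase of the isopropyl member lies 6.5 kcal/mol below that of the acetyl member. For comparison, the barrier in electronic energy above the separated molecules at B3LYP-D3(BJ)/def2-SVP in the gas phase for the acetyl member, -2.2 kcal/mol, is higher than that for the isopropyl member, -8.4 kcal/mol.

Now the transition states themselves. Bond orders are Wiberg bond orders in the IAO basis and charges are IAO charges, at B3LYP-D3(BJ)/def2-SVP. How far have the new bonds come? The transition state is early in both members, and the mean share of their change in bond order that the two forming bonds have made at the transition state of the isopropyl member, 15%, is smaller than that at the transition state of the acetyl member, 22%.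

Which new bond has come further in the acetyl member? At the transition state of the acetyl member, C4-C8 is less advanced than C1-C5. Beside this, the two members are about the same in the charge on C5 and the synchronicity, all at the transition state.

Where does each step end? Both products are the ring as drawn, and the reaction energy in electronic energy between the separate, relaxed molecules of the two sides at ωB97M-V/def2-TZVP//B3LYP-D3(BJ)/def2-SVP in the gas phase for the acetyl member, -77.2 kcal/mol, is higher than that for the isopropyl member, -93.5 kcal/mol.

What charge sits on C4, the atom that bears the changed group? The charge on C4 at the transition state of the acetyl member, -0.18 e, is more negative than that at the transition state of the isopropyl member, -0.11 e.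

C1 is the ylide end of C1-C5, and the charge on C1 at the transition state of the acetyl member, -0.20 e, is more positive than that at the transition state of the isopropyl member, -0.31 e.

C8 is the alkyne carbon that bears the oxazole ring. The charge on C8 at the transition state of the isopropyl member, -0.11 e, is more negative than that at the transition state of the acetyl member, -0.06 e.

Which charge at the transition state goes with the barrier in this pair?

In this pair the lower barrier in electronic energy above the separated molecules at ωB97M-V/def2-TZVP//B3LYP-D3(BJ)/def2-SVP in the gas phase goes with the more negative charge on C8 at the transition state.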